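The forecaster reasoned that the negative charge on one end of the ylide would be the place to begin. The drawing in question is `C[C:2]#[N+:3][CH2-:5].C[C:9](C(=O)C(F)(F)F)=[CH2:6]>>C[C:2]1=[N:3][CH2:5][CH2:6][C@:9]1(C)C(=O)C(F)(F)F`. As drawn, from left to right, this step is a 1,3-dipolar cycloaddition of a nitrile ylide to an alkene. Partner A is `[CH2-:5][N+:3]#[C:2]C`, which bears C2, N3 and C5, and partner B is `[CH2:6]=[C:9](C)C(=O)C(F)(F)F`, which bears C6 and C9.

In partner A a methyl group stands on C2, C2 is triply bonded to N3, and N3 carries the formal positive charge. C5 is the methylene end with the formal negative charge. In partner B the methylene end C6 is doubly bonded to C9, and C9 bears a methyl group and a trifluoroacetyl group. The bonds that form are C2-C9 and C5-C6. The drawn product holds a five-membered ring with one nitrogen.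

The forecaster judged partner A to be a nucleophilic dipole and partner B to be a strongly activated alkene. It reasoned that the highest occupied orbital of the dipole would feed the lowest empty orbital of the alkene, and that this empty orbital would have its largest lobe on C6. On that reading C5-C6 should be the bond well on its way at the transition state, and C2-C9 should trail it by a wide margin. The forecaster expected C5-C6 to be the shorter of the two distances there. The forecaster thought that the trifluoroacetyl group would pull electron density strongly and help keep the barrier low. It expected a low barrier for the pair. It concluded that the transition state would be early, with the alkene and the ylide both close to their starting shapes.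

Each of these claims needs its own number. The plainest question comes first: how far apart do the reacting carbons stand? In the optimised transition state the calculation finds C5-C6 at 2.42 Å at the transition state. The forecast of 2.25 Å for C5-C6 proved 0.17 Å too short. The second distance must be checked on its own. The same structure has C2-C9 at 2.66 Å. The forecast of 2.80 Å for C2-C9 proved 0.14 Å too long, which counts as a hit. A distance means little without a reference, and the reference is the finished ring. There the two bonds stand as C5-C6 at 1.55 Å at the product end of the path and C2-C9 at 1.56 Å.

Distances say nothing yet of cost. What has to be known next is the price of bringing the two molecules to that geometry. Here the level is ωB97X-D/def2-TZVP//B3LYP-D3(BJ)/def2-SVP in the gas phase, energies are told in electronic energy and a barrier is measured from the separated molecules, save where something else is named. Both molecules have to give up their relaxed shapes. The electronic distortion energy of partner B at B3LYP-D3(BJ)/def2-SVP in the gas phase, 3.8 kcal/mol, is smaller than that of partner A, 10.9 kcal/mol. Against that cost stands an electronic interaction energy of -23.5 kcal/mol between the two distorted partners at the transition state at B3LYP-D3(BJ)/def2-SVP in the gas phase.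

Which pair of frontier orbitals lies closer in energy? The gap from the HOMO of partner A to the LUMO of partner B at B3LYP-D3(BJ)/def2-SVP, 2.9 eV, is smaller than the gap from the HOMO of partner B to the LUMO of partner A at B3LYP-D3(BJ)/def2-SVP, 7.7 eV. By bond order is meant the Wiberg bond order in the IAO basis, by charge the IAO charge, at B3LYP-D3(BJ)/def2-SVP. Does charge move between the partners at all? Partner A has given up 0.28 e of charge at the transition state, and partner B has taken up 0.28 e of charge at the transition state. Atom by atom, each claim needs two reference points. On partner A the path starts with -0.28 e on C5 at the reactant end of the path and has -0.26 e on C5 at the transition state. The opposite end of partner A starts with 0.04 e on C2 at the reactant end of the path and has 0.12 e on C2 at the transition state.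

Now the height of the step, and a sceptic asks from where it is counted. From the complex of the two partners, the calculation gives a 2.3 kcal/mol barrier at ωB97X-D/def2-TZVP//B3LYP-D3(BJ)/def2-SVP in the gas phase, in electronic energy, above the complex of the two partners. From the separated molecules, the figure is a -2.4 kcal/mol barrier at ωB97X-D/def2-TZVP//B3LYP-D3(BJ)/def2-SVP in the gas phase, in electronic energy, above the separated molecules. The blind forecast of 6.0 kcal/mol for the barrier in electronic energy above the separated molecules at ωB97X-D/def2-TZVP//B3LYP-D3(BJ)/def2-SVP in the gas phase proved 8.4 kcal/mol too high. The minus sign means that the saddle point lies below the separated molecules, which first bind to a complex 4.7 kcal/mol below them.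

What lies between the two sides of the drawing? Here stands a -72.7 kcal/mol reaction energy at ωB97X-D/def2-TZVP//B3LYP-D3(BJ)/def2-SVP in the gas phase, in electronic energy, between the separate, relaxed molecules of the two sides. Does the path stop anywhere on its way? The path runs in one stage.

The look of the transition state remains, and that needs a measure of how far the bonds have come. The optimised structure has a bond order of 0.26 for C5-C6 at the transition state and a bond order of 0.08 for C2-C9. At the same point the two partners show a bond order of 1.61 for C9-C6 and a bond order of 1.40 for C5-N3. C5-C6 has made 22% of its change in bond order, and C2-C9 has made 7% of its change in bond order. On average the two forming bonds stand at 15% of their change in bond order. The calculation also reports a synchronicity of 0.50 at the transition state. The blind forecast that the transition state would be early holds: the saddle point is early.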